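Bonds to make and break, on the drawing: `C[O:6][C@H:7](C)[C:1](N)(N)[CH3:3]>>C[O:6][C:1](N)(N)[CH:7](C)[CH3:3]`. The steps of one class all share one pattern of changing bonds between the same elements; in this step a carbon-carbon bond forms, a carbon-oxygen bond forms, a carbon-carbon bond breaks and a carbon-oxygen bond breaks; the members are steps that start from one molecule, taken from two public data sets and computed anew. In the steps of one class the same bonds change and the same ones share an atom; the members have at most 10 non-hydrogen atoms.

C7-C3 and C1-O6 form; C1-C3 and C7-O6 break. All four are single bonds as drawn. The starting material, `C[O:6][C@H:7](C)[C:1]([CH3:3])(N)N`, is one small open-chain molecule, neutral as drawn, and no second reagent appears in the step. Its two central carbons, C1 and C7, are bonded neighbours. C1 carries two amino groups and the methyl carbon C3, and has no hydrogen on it. C7 is the stereocentre of the drawing: it carries one hydrogen, a methyl group and the oxygen O6, and O6 in turn bears a methyl group of its own. A methyl group and a methoxy group therefore swap carbons. At the saddle point the reacting atoms C1, C3, C7 and O6 form a ring of four atoms. In the product, `C[O:6][C:1](N)(N)[CH:7](C)[CH3:3]`, C1 bears the methoxy group beside its two amino groups. C7 now bears C3 as a second methyl group, and the new isopropyl group has no stereocentre left in it.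

Counted from the minimum at the reactant end of the path: electronic energies, gas phase, geometries from B3LYP-D3(BJ)/def2-SVP throughout. -1.3 kcal/mol: by so much this step's barrier moves from M06-2X/def2-TZVP, 90.9 kcal/mol, to ωB97M-V/def2-TZVP, 89.6 kcal/mol. For that change the class's median is -1.0 kcal/mol over 95 steps computed alike; eight of ten lie between -2.8 kcal/mol and -0.1 kcal/mol; this step lies inside that span. A median move of -1.0 kcal/mol is less than the scatter around it: the allowance counts for more than the median; what carries over to a next step computed alike is the barrier at M06-2X/def2-TZVP plus the class's median, with an allowance of 1.8 kcal/mol, as an estimate of the barrier at ωB97M-V/def2-TZVP: the sum lay that near in eight of ten or more of the steps counted. Taken as it is, this step's barrier at M06-2X/def2-TZVP misses the one at ωB97M-V/def2-TZVP by 1.3 kcal/mol; once the median is added the distance is 0.3 kcal/mol (the sum: 89.9 kcal/mol): within the allowance. This step belongs to the 95 steps counted.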